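How far, and which way, is the barrier of the step `C[C@H:7]1[C:3](=O)[N:2](O)[CH2:4]1>>C[CH:7]=[C:3]=O.O[N:2]=[CH2:4]` corrected? The ring of atoms in which the bonds change is C7, C3, N2 and C4, four atoms at the saddle point. A class here gathers steps in which the same bonds change; in this step a carbon-carbon bond breaks, a carbon-nitrogen bond breaks, a carbon-carbon single bond becomes a double bond and a carbon-nitrogen single bond becomes a double bond; its fellow members are steps that start from one molecule, from two public data sets, recomputed here. The sorting looks at the changing bonds and at which of them share an atom, at nothing beyond in the molecule; the members hold up to 9 non-hydrogen atoms. The step starts from one molecule and ends in two. The reactant `C[C@@H:7]1[CH2:4][N:2](O)[C:3]1=O` is a cyclic amide with a four-membered ring. C3 is the amide carbonyl carbon and bears the oxygen. N2 is bonded to C3 and C4 and bears a hydroxyl group. C4 is a methylene carbon. C7 bears a methyl group and one hydrogen, and it is a stereocentre as drawn. Two ring bonds that share no atom break: C7-C4 and N2-C3. C7-C3 rises to a double bond. C4-N2 rises to a double bond. One product is the ketene `C[CH:7]=[C:3]=O`, in which C3 bears the oxygen and the new double bond to C7. The other is the oxime of formaldehyde `[CH2:4]=[N:2]O`, in which the new double bond joins the methylene end C4 to N2. One level throughout, B3LYP-D3(BJ)/def2-SVP, gas phase, geometries and harmonic frequencies included; in this class one molecule passes through the saddle point; each barrier is taken from the minimum at the reactant end of the path. A barrier with zero-point energy is the electronic barrier plus the change in the energy that vibrations retain at absolute zero. This step's barrier goes from 63.2 kcal/mol in electronic energy to 60.0 kcal/mol with zero-point energy: by -3.2 kcal/mol. 77 of this class's steps give a median correction of -3.1 kcal/mol; their middle four fifths span -3.9 kcal/mol to -1.9 kcal/mol; the step told here lies inside that range. The rule to carry over: electronic barrier less 3.1 kcal/mol gives the barrier with zero-point energy, within 1.2 kcal/mol for at least four in five counted steps. Here: 60.1 kcal/mol with the median correction, 60.0 kcal/mol by the calculation: 0.1 kcal/mol apart, inside the margin.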